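`c1ccc([C:4]#[CH:1])nc1.C[S:8][OH:3]`

The bonds to be made are C4-H3 and C1-S8, and the bond to be broken is O3-H3, in the step `c1ccc([C:4]#[CH:1])nc1.C[S:8][OH:3]>>C[S@@:8](/[CH:1]=[CH:4]/c1ccccn1)=[O:3]`.

As drawn, from left to right, this step is a syn addition of a sulfenic acid to an alkyne over five centres, giving the vinyl sulfoxide.

Which molecules stand on the two sides? On the left stand two: a pyridine ring with an ethynyl group on the ring carbon next to the nitrogen, and the sulfenic acid, whose sulfur carries a methyl group. On the right stands one molecule, the vinyl sulfoxide, with the pyridine ring and the sulfur group joined through a two-carbon link.

What sits at the two alkyne carbons? C4 is the inner carbon and carries the pyridine ring. C1 is the terminal carbon and carries one hydrogen. The new bond to sulfur, C1-S8, stands at the terminal carbon, and the new bond to hydrogen, C4-H3, at the ring-bearing carbon. C4-C1 is a triple bond on the left and a double bond on the right.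

What becomes of the acid's sulfur and oxygen? On the left, O3 carries H3. On the right, O3 has no hydrogen, and the sulfur-oxygen bond is drawn double where it was drawn single. S8 is drawn with one defined configuration.

How do the groups lie across the new double bond? As drawn, S8 and H3 stand on the same side of C4-C1, and S8 and the pyridine ring stand on opposite sides.

For both reaction energies the reactant side's energy is taken off the product side's: a difference between the separate, relaxed molecules of the two sides; the class is one in which two molecules become one; a single level serves throughout, B3LYP-D3(BJ)/def2-SVP in the gas phase, for geometries and harmonic frequencies too.

This step's reaction energy is -30.5 kcal/mol in electronic energy and -27.6 kcal/mol with zero-point energy: a correction of +2.9 kcal/mol.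

Every vibration keeps some energy even at absolute zero, its zero-point energy; where two molecules join, part of their translation and rotation turns into new vibrations, which add to the product side's zero-point energy.

Over all 22,029 computed steps in which two molecules become one, whatever their class, none larger than 28 non-hydrogen atoms, the middle one of the corrections is +4.5 kcal/mol; four in five stay between +3.4 kcal/mol and +5.6 kcal/mol; a step of an unknown class can go by this: add 4.5 kcal/mol to its electronic reaction energy, give or take 1.1 kcal/mol. That count is mostly of cycloadditions, though, and a whole class of any kind can lie outside its margin.

In this class by itself 289 steps are counted: a median correction of +2.9 kcal/mol, with four in five from +2.7 kcal/mol to +3.1 kcal/mol; the step told here stands inside that range.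

The finer rule puts the reaction energy with zero-point energy of a further step of the class at its electronic reaction energy plus 2.9 kcal/mol, margin 0.2 kcal/mol, as far as that range reaches from the median; what the margin covers is the correction's spread, not the error of a reaction energy.

The coarser rule, worked on this step, gives -26.0 kcal/mol where the calculation has -27.6 kcal/mol: 1.6 kcal/mol apart, outside the coarser rule's margin of 1.1 kcal/mol.

With the class's median, -30.5 kcal/mol plus 2.9 kcal/mol, the estimate for this step, -27.6 kcal/mol, meets the computed value to the tenth; on this step the class's rule is the closer of the two.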